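`O=c1o[cH:4][cH:1][cH:9][c:8]1Cl.[CH:2]#[CH:7]>>O=C1O[C@@H:4]2[CH:1]=[CH:9][C@@:8]1(Cl)[CH:2]=[CH:7]2`

`O=c1o[cH:4][cH:1][cH:9][c:8]1Cl.CC(C)(C)[C:2]#[CH:7]>>CC(C)(C)[C:2]1=[CH:7][C@@H:4]2OC(=O)[C@@:8]1(Cl)[CH:9]=[CH:1]2`

Read from left to right, both reactions drawn here are of one class: each is a Diels-Alder reaction of a 2-pyrone with an alkyne.

The pyrone is the same in both reactions: a six-membered ring in which the ring oxygen is bonded to the carbonyl carbon and to C4, the chain C4, C1, C9, C8 runs back to the carbonyl carbon, and C8 bears a chlorine atom. The reacting atoms are also the same: the alkyne carbons C2 and C7 add across C8 and C4, the two ends of that chain. The new bonds C8-C2 and C4-C7 form, and no bond breaks as drawn. C2-C7 drops from a triple to a double bond, C8-C9 and C1-C4 drop to single bonds, and C9-C1 rises to a double bond. The one group that is changed sits on C2: the hydrogen member has a hydrogen atom there, its alkyne being acetylene, and the tert-butyl member has a tert-butyl group there, its alkyne being tert-butylacetylene. C2 gains a bond, so the group stands directly on a reacting atom. Each product is a bridged bicyclic lactone with bridgeheads C4 and C8, joined by three bridges of two atoms each: the ring oxygen with the carbonyl carbon, C1 with C9, and C7 with C2.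

No lower barrier is named where the two lie within 1.0 kcal/mol; the two barriers have one kind of zero: the separated molecules; one set of geometries, from B3LYP-D3(BJ)/def2-SVP, serves both levels; the kind of energy and the medium stay the same throughout: electronic energy, in the gas phase. The hydrogen member comes to a barrier of 17.9 kcal/mol at B3LYP-D3(BJ)/def2-SVP, the tert-butyl member to one of 17.6 kcal/mol: the two lie 0.3 kcal/mol apart, too close to call. At B3LYP-D3(BJ)/def2-TZVP the barrier is 21.1 kcal/mol for the hydrogen member and 22.4 kcal/mol for the tert-butyl member; the gap is 1.3 kcal/mol, and the lower barrier is the hydrogen member's. The barriers move by +3.2 kcal/mol for the hydrogen member and by +4.8 kcal/mol for the tert-butyl member between B3LYP-D3(BJ)/def2-SVP and B3LYP-D3(BJ)/def2-TZVP; with its sign, as the tert-butyl member's barrier less the hydrogen member's, the gap reads -0.3 kcal/mol and then +1.3 kcal/mol: a move of 1.6 kcal/mol. Across 533 counted pairs of 315 reactions in this class, a barrier's move has a median size of 3.7 kcal/mol, a gap's move one of 0.5 kcal/mol, and eight of ten gaps move by no more than 1.0 kcal/mol; where the gap is called at B3LYP-D3(BJ)/def2-SVP, in 344 pairs, the order holds at B3LYP-D3(BJ)/def2-TZVP in 296, turns in none and is too close to call in 48; this pair is among those counted. When a further pair of the class is taken up, take the gap at B3LYP-D3(BJ)/def2-SVP as the estimate of the gap at B3LYP-D3(BJ)/def2-TZVP, usually to within 1.0 kcal/mol; the barriers themselves move at least twice as far: 3.7 kcal/mol in the median against 0.5 kcal/mol; these numbers leave aside how near either level comes to the truth. The gap of this pair moves by 1.6 kcal/mol, which lies beyond the 1.0 kcal/mol of eight in ten; the order of the two is too close to call at B3LYP-D3(BJ)/def2-SVP and called at B3LYP-D3(BJ)/def2-TZVP, with the hydrogen member the lower.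

How often such an estimate holds was counted on some computed cases of the class; for further cases it may hold less often.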